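Two bonds have to be made in `Cl[C:8]([CH:6]=[CH2:4])=[CH2:7].C[C:3](C=O)=[CH2:1]>>C[C@:3]1(C=O)[CH2:4][CH:6]=[C:8](Cl)[CH2:7][CH2:1]1`: C4-C3 and C7-C1. Nothing breaks outright as drawn: C3-C1 drops to a single bond, C4-C6 drops to a single bond, C8-C7 drops to a single bond, and C6-C8 rises to a double bond. The first molecule offers the chain of C7, C8, C6 and C4, with chlorine on C8 and a methylene group at each end. The second offers C3, which bears the methyl and formyl groups, and its methylene partner C1. C4 is joined to C3 and C7 to C1, so a ring of six carbons closes.

As drawn, from left to right, this step is a Diels-Alder reaction.

The transition state located for this step is exo, with the formyl group as reference, and s-cis. How high is the barrier at that saddle point? And how many numbers can rightly carry that name?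

A convention comes first: energies are given in electronic energy at ωB97M-V/def2-TZVP//B3LYP-D3(BJ)/def2-SVP in the gas phase and a barrier is counted from the separated molecules, unless something else is named. On that footing the calculation finds a 19.7 kcal/mol barrier above the separated molecules, in electronic energy at ωB97M-V/def2-TZVP//B3LYP-D3(BJ)/def2-SVP in the gas phase.

From where is that climb counted? The two partners also form a complex at the reactant end of the path, and this minimum is a starting point of its own. Counted from there, the same saddle point carries a 19.0 kcal/mol barrier above the complex of the two partners, in electronic energy at ωB97M-V/def2-TZVP//B3LYP-D3(BJ)/def2-SVP in the gas phase.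

How do the two zeros compare at the level that produced the geometries? The barrier in electronic energy at B3LYP-D3(BJ)/def2-SVP in the gas phase counted from the complex of the two partners and that counted from the separated molecules lie 0.8 kcal/mol apart, which counts as about the same. One caution: in a basis of this size each partner borrows the other's basis functions once the two are close, which lowers the complex and the transition state by a few kcal/mol against the separated molecules (basis-set superposition).

What happens when the structures stay as they are and only the method for the energy changes? Level after level on the same structures (the saddle point and the minima on both sides, from B3LYP-D3(BJ)/def2-SVP), the barrier in electronic energy above the separated molecules in the gas phase reads 12.0 kcal/mol at B3LYP-D3(BJ)/def2-SVP, 11.2 kcal/mol at B3LYP-D3(BJ)/6-31G(d), 16.6 kcal/mol at M06-2X/6-311+G(d,p), 12.8 kcal/mol at PBE0-D3(BJ)/def2-TZVP and 19.7 kcal/mol at ωB97M-V/def2-TZVP.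

Each of these values can also be held against the level of the geometry, one at a time. First, set against B3LYP-D3(BJ)/def2-SVP, B3LYP-D3(BJ)/6-31G(d)//B3LYP-D3(BJ)/def2-SVP moves the barrier, counted from the separated molecules, by 0.8 kcal/mol: the two values count as about the same; both barriers are in electronic energy in the gas phase. Next, set against B3LYP-D3(BJ)/def2-SVP, M06-2X/6-311+G(d,p)//B3LYP-D3(BJ)/def2-SVP raises the barrier, counted from the separated molecules, by 4.6 kcal/mol; both barriers are in electronic energy in the gas phase. Then, set against B3LYP-D3(BJ)/def2-SVP, PBE0-D3(BJ)/def2-TZVP//B3LYP-D3(BJ)/def2-SVP moves the barrier, counted from the separated molecules, by 0.8 kcal/mol: the two values count as about the same; both barriers are in electronic energy in the gas phase.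

What does a surrounding continuum do to the barrier? Four continuum settings stand beside the gas phase. In the first, the barrier, counted from the separated molecules, moves by 0.1 kcal/mol on the way from the gas phase into a conductor-like polarizable continuum model of toluene, at B3LYP-D3(BJ)/def2-SVP, in electronic energy: the two values count as about the same. In the second, the barrier, counted from the separated molecules, moves by 0.3 kcal/mol on the way from the gas phase into the SMD (solvation model based on density) continuum model of toluene, at B3LYP-D3(BJ)/def2-SVP, in electronic energy: the two values count as about the same. In the third, the barrier, counted from the separated molecules, moves by 0.2 kcal/mol on the way from the gas phase into a conductor-like polarizable continuum model of acetonitrile, at B3LYP-D3(BJ)/def2-SVP, in electronic energy: the two values count as about the same. In the fourth, the barrier, counted from the separated molecules, moves by 0.5 kcal/mol on the way from the gas phase into the SMD (solvation model based on density) continuum model of acetonitrile, at B3LYP-D3(BJ)/def2-SVP, in electronic energy: the two values count as about the same.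

Where does the step lead, once the ring has closed?

The path ends with a -39.3 kcal/mol reaction energy between the minima at the two ends of the path, in electronic energy at ωB97M-V/def2-TZVP//B3LYP-D3(BJ)/def2-SVP in the gas phase. The geometry's level gives a -36.0 kcal/mol reaction energy between the minima at the two ends of the path, in electronic energy at B3LYP-D3(BJ)/def2-SVP in the gas phase.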